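What the forecaster saw first was this drawing: `c1(nc2cccc(c2s1)Cl)Sc1n(c2c(c(N)ncn2)n1)CCC[N:7](C(C)C)CCC[CH2:6][Br:8]>>Nc1ncnc2n(c(Sc3nc4c(s3)c(Cl)ccc4)nc21)CCC[N+:7]1(CCC[CH2:6]1)C(C)C.[Br-:8]`. The step is a ring closure in which an amine expels bromide from its own chain. In the reactant, the nitrogen bears an isopropyl group, a three-carbon chain out to the purine ring and a four-carbon chain that ends in bromine. The product holds a five-membered ring of that nitrogen and four carbons, with a formal positive charge on the nitrogen, and bromide stands apart as an anion.

The forecaster pictured the lone pair of N7 attacking C6 from behind and expelling bromide. It reasoned that two neutral groups becoming a cation and an anion should make the step costly. The forecaster thought that only the new ammonium centre and nearby polarisable groups could steady the departing bromide. That should push the transition state late, with much stretching of C6-Br8 and a fairly formed N7-C6. The forecaster argued that the tether should help by keeping the nucleophile close. It also expected help from a nitrogen with three alkyl groups and from bromide as a leaving group. Against that, it expected the isopropyl group on N7 to hinder the attack. The forecaster assumed that the forming ring would also bend the approach at C6 away from a straight line. The forecaster concluded with one figure for the barrier and one length for each changing bond.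

Behind both geometries and energies stands OrbMol v2, a neural network potential. For the energies, barriers count from the starting minimum, in gas-phase electronic energy, unless said otherwise. This step carries a 24.1 kcal/mol barrier. The blind forecast of 22.0 kcal/mol for the barrier came out 2.1 kcal/mol too low. For the step as a whole, the calculation yields a reaction energy of 6.9 kcal/mol, between the two end minima, the products lying together as an ion pair. The path was traced from one starting conformer.

How far have the two bonds changed at the transition state? GFN2-xTB gave the Wiberg bond orders. The computed structure there has N7-C6 with a bond order of 0.34 at the saddle point, beside C6-Br8 with a bond order of 0.53. By these bond orders, the transition state lies earlier than the forecaster expected.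

Now the leaving group. The optimised reactant has C6-Br8 at 1.96 Å at the path's reactant end, and the saddle point has C6-Br8 of length 2.54 Å at the saddle. The forecast of 2.62 Å for C6-Br8 was 0.08 Å too long.

Then the bond to nitrogen. The optimised product has N7-C6 of length 1.53 Å at the product end of the path, and the saddle point has N7-C6 of length 2.06 Å in the transition structure. The guess of 2.05 Å for N7-C6 proved 0.01 Å too short. The potential imitates ωB97M-V with def2-TZVPD. The reaction energy is uphill only because nothing solvates the ions in the gas phase: in a polar solvent such a ring closure runs downhill, to the ammonium salt.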